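`CC(=O)/[CH:8]=[N+:7](/C)[O-:2].C[C:6](C1CC1)=[CH2:9]`

C8 carries an acetyl group and a double bond to N7, and N7 carries a methyl group and the oxygen O2. On the alkene, C6 carries a methyl group and a cyclopropyl ring, while C9 is a bare methylene end. The step as drawn is `CC(=O)/[CH:8]=[N+:7](/C)[O-:2].C[C:6](C1CC1)=[CH2:9]>>CC(=O)[C@H:8]1[N:7](C)[O:2][CH2:9][C@@:6]1(C)C1CC1`. As drawn, from left to right, this step is a 1,3-dipolar cycloaddition of a nitrone to an alkene. Two bonds form, C8-C6 and O2-C9, and a ring of five atoms closes. C8-N7 and C6-C9 each drop to a single bond.

The forecaster reasoned that the acetyl group would pull electrons from the dipole and that the alkene would supply them, with C9 as its most willing end. The forecaster thought that joining C8 to the substituted C6 would work against that match. It reasoned that a C6 with four carbon neighbours would add further cost. The forecaster concluded that the barrier should stand clearly above what a matched pairing would need. For the overall energy, the forecaster reasoned that trading two pi bonds for two sigma bonds should be strongly downhill. It thought that the new centre at C6 would trim that gain, and that the lost conjugation of the acetyl group with the dipole would do the same.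

To put numbers on this, here the level is ωB97M-V/def2-TZVP//B3LYP-D3(BJ)/def2-SVP in the gas phase, energies are told in electronic energy and a barrier is measured from the separated molecules, save where something else is named. The calculation places the saddle point at a barrier of 16.8 kcal/mol at ωB97M-V/def2-TZVP//B3LYP-D3(BJ)/def2-SVP in the gas phase, in electronic energy, above the separated molecules. On the height of this climb, the blind forecast of 22.0 kcal/mol for the barrier in electronic energy above the separated molecules at ωB97M-V/def2-TZVP//B3LYP-D3(BJ)/def2-SVP in the gas phase came out 5.2 kcal/mol too high.

Zero-point energy is the first correction, and with it the saddle point stands at a barrier of 18.2 kcal/mol at ωB97M-V/def2-TZVP//B3LYP-D3(BJ)/def2-SVP in the gas phase, in electronic energy with zero-point energy, above the separated molecules. Enthalpy comes next, with a barrier of 17.5 kcal/mol at ωB97M-V/def2-TZVP//B3LYP-D3(BJ)/def2-SVP in the gas phase, in enthalpy, above the separated molecules. Free energy then brings a barrier of 32.3 kcal/mol at ωB97M-V/def2-TZVP//B3LYP-D3(BJ)/def2-SVP in the gas phase, in free energy (harmonic, 1 atm), above the separated molecules. At the level of the geometries, going from electronic energy to free energy (harmonic, 1 atm) at B3LYP-D3(BJ)/def2-SVP in the gas phase raises the barrier, counted from the separated molecules, by 15.5 kcal/mol. The treatment of low modes after Grimme places each vibration's entropy between that of a harmonic oscillator and that of a free rotor, closer to the rotor the softer the vibration, while zero-point energy and enthalpy stay harmonic. With that treatment the step has a barrier of 32.4 kcal/mol at ωB97M-V/def2-TZVP//B3LYP-D3(BJ)/def2-SVP in the gas phase, in free energy (low modes after Grimme, 1 atm), above the separated molecules. Changing the standard state gives a barrier of 30.5 kcal/mol at ωB97M-V/def2-TZVP//B3LYP-D3(BJ)/def2-SVP in the gas phase, in free energy (harmonic, 1 M), above the separated molecules for harmonic vibrations and a barrier of 30.5 kcal/mol at ωB97M-V/def2-TZVP//B3LYP-D3(BJ)/def2-SVP in the gas phase, in free energy (low modes after Grimme, 1 M), above the separated molecules for the low-mode treatment.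

The level of theory is the other thing to vary, and one set of structures, the saddle point and the minima on both sides as optimised at B3LYP-D3(BJ)/def2-SVP, gives a barrier in electronic energy above the separated molecules in the gas phase of 11.9 kcal/mol at B3LYP-D3(BJ)/def2-SVP, 17.5 kcal/mol at B3LYP-D3(BJ)/def2-TZVP, 11.0 kcal/mol at PBE0-D3(BJ)/def2-SVP, 15.7 kcal/mol at PBE0-D3(BJ)/def2-TZVP and 16.8 kcal/mol at ωB97M-V/def2-TZVP. Each alternative can be set against the geometry's own level. Going from B3LYP-D3(BJ)/def2-SVP to B3LYP-D3(BJ)/def2-TZVP//B3LYP-D3(BJ)/def2-SVP, in electronic energy in the gas phase, raises the barrier, counted from the separated molecules, by 5.6 kcal/mol. For the second comparison, going from B3LYP-D3(BJ)/def2-SVP to PBE0-D3(BJ)/def2-SVP//B3LYP-D3(BJ)/def2-SVP, in electronic energy in the gas phase, moves the barrier, counted from the separated molecules, by 0.9 kcal/mol: the two values count as about the same. For the third, going from B3LYP-D3(BJ)/def2-SVP to PBE0-D3(BJ)/def2-TZVP//B3LYP-D3(BJ)/def2-SVP, in electronic energy in the gas phase, raises the barrier, counted from the separated molecules, by 3.8 kcal/mol.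

Now for where the step leads. The path ends with a -23.5 kcal/mol reaction energy at ωB97M-V/def2-TZVP//B3LYP-D3(BJ)/def2-SVP in the gas phase, in electronic energy, between the minima at the two ends of the path. The geometry's own level gives a -16.3 kcal/mol reaction energy at B3LYP-D3(BJ)/def2-SVP in the gas phase, in electronic energy, between the minima at the two ends of the path. The separated molecules give a -29.9 kcal/mol reaction energy at ωB97M-V/def2-TZVP//B3LYP-D3(BJ)/def2-SVP in the gas phase, in electronic energy, between the separate, relaxed molecules of the two sides. As for the energy released, the blind forecast of -24.0 kcal/mol for the reaction energy in electronic energy between the separate, relaxed molecules of the two sides at ωB97M-V/def2-TZVP//B3LYP-D3(BJ)/def2-SVP in the gas phase came out 5.9 kcal/mol too high.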